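Let us put the starting material `C[N:8](O)[C@H:4](N)/[CH:1]=[N:6]\O` on the board and read what surrounds the reacting atoms. C4 is a carbon with four different neighbours: a hydrogen, a free amino group, the nitrogen N8 and the carbon C1. N8 carries a methyl group and a hydroxyl group. C1 is the carbon of an oxime unit, joined by a double bond to N6, and N6 bears a hydroxyl group of its own.

Now the product, `C[N:8](O)[C@H:1]1[N:6](O)[C@H:4]1N`. Here C1, N6 and C4 make up a three-membered ring. The amino group is still on C4, but N8 with its methyl and hydroxyl groups now stands on C1. So we can write down what has to happen. C4-N8 breaks. N8-C1 forms. C4-N6 forms, and that closes the small ring. C1-N6 drops to a single bond.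

At the saddle point the reacting atoms C1, C4, N6 and N8 form a ring of four atoms. The saddle point and the minima on both sides of it were optimised at B3LYP-D3(BJ)/def2-SVP, and every other level we look at is a single point on those geometries.

We have two questions. How high is the barrier for this migration with ring closure? And how much does the number depend on the level that we name with it?

Before any energy goes on the board we fix our convention: barriers are counted from the minimum at the reactant end of the path; unless something else is named they are given in electronic energy, in the gas phase, at B3LYP-D3(BJ)/def2-SVP.

We take the shifts before the barriers, beginning with the level that shares the basis set of the geometries. There, in electronic energy in the gas phase, the change from B3LYP-D3(BJ)/def2-SVP to B3LYP/def2-SVP//B3LYP-D3(BJ)/def2-SVP moves the barrier, counted from the minimum at the reactant end of the path, by 0.6 kcal/mol, which counts as about the same. Next we turn to the level that carries another name in both of its parts, and here, in electronic energy in the gas phase, the change from B3LYP-D3(BJ)/def2-SVP to M06-2X/def2-TZVP//B3LYP-D3(BJ)/def2-SVP raises the barrier, counted from the minimum at the reactant end of the path, by 5.9 kcal/mol.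

With the shifts written down, we can set the barriers themselves beside one another in the same order: on the geometries optimised at B3LYP-D3(BJ)/def2-SVP, the saddle point's and those of the minima on both sides, the barrier in electronic energy above the minimum at the reactant end of the path in the gas phase comes to 57.1 kcal/mol at B3LYP-D3(BJ)/def2-SVP, 57.7 kcal/mol at B3LYP/def2-SVP and 63.1 kcal/mol at M06-2X/def2-TZVP.

What about the energy of the ring product relative to the open oxime? For the geometries' own level the calculation finds a reaction energy of 24.4 kcal/mol in electronic energy between the minima at the two ends of the path at B3LYP-D3(BJ)/def2-SVP in the gas phase. The first single point yields a reaction energy of 24.2 kcal/mol in electronic energy between the minima at the two ends of the path at B3LYP/def2-SVP//B3LYP-D3(BJ)/def2-SVP in the gas phase. The last entry on our board is a reaction energy of 22.2 kcal/mol in electronic energy between the minima at the two ends of the path at M06-2X/def2-TZVP//B3LYP-D3(BJ)/def2-SVP in the gas phase.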